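The forecaster in this case had the drawn structures, the bonds that change, the level of theory, the medium and the question asked; it had no number from the calculation. The step is drawn as `[CH:2]#[N+:6][CH2-:5].COC(=O)OC[C:9]#[CH:8]>>COC(=O)OC[C:9]1=[CH:8][CH:2]=[N:6][CH2:5]1`. As drawn, from left to right, this step is a 1,3-dipolar cycloaddition of a nitrile ylide to an alkyne. Partner A is `[CH:2]#[N+:6][CH2-:5]`, which bears C2, C5 and N6, and partner B is `[CH:8]#[C:9]COC(=O)OC`, which bears C8 and C9.

In the first structure, C2 carries one hydrogen and a triple bond to N6, which bears the formal positive charge, while C5 is a methylene end with the formal negative charge. In the second, C8 is the terminal alkyne carbon and C9 carries the methylene group that links it to the methyl carbonate. Two bonds form, C2-C8 and C5-C9. The product carries a five-membered ring with one nitrogen, and the carbonate side chain stays in place on that ring.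

The forecaster judged the ylide to be highly reactive, with a poorly stabilised negative charge on C5 and a high-lying filled orbital. It judged the alkyne to be essentially unactivated, with the carbonate group one saturated carbon away from C9. The forecaster reasoned that the main interaction would run from the filled orbital of the dipole to the empty orbital of the alkyne. It concluded that this interaction would make C5-C9 the shorter forming bond and C2-C8 the longer one. The forecaster expected that difference to be clear but not extreme, since the ylide carried no substituent to polarise it further. A strongly nucleophilic dipole closing a ring in a very exothermic step should face a low barrier. The forecaster inferred that a small barrier on so steep a descent would place the transition state early, with a structure that should resemble the separated partners.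

The energies come first. Energies are given in electronic energy at ωB97M-V/def2-TZVP//B3LYP-D3(BJ)/def2-SVP in the gas phase, unless something else is named, and a barrier is counted from the complex of the two partners. For this step the calculation gives a barrier of 12.2 kcal/mol in electronic energy above the complex of the two partners at ωB97M-V/def2-TZVP//B3LYP-D3(BJ)/def2-SVP in the gas phase. The blind forecast of 9.0 kcal/mol for the barrier in electronic energy above the complex of the two partners at ωB97M-V/def2-TZVP//B3LYP-D3(BJ)/def2-SVP in the gas phase came out 3.2 kcal/mol too low. The step as a whole comes to a reaction energy of -92.3 kcal/mol in electronic energy between the minima at the two ends of the path at ωB97M-V/def2-TZVP//B3LYP-D3(BJ)/def2-SVP in the gas phase. The path runs in one stage.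

Next comes the geometry of the saddle point, one forming bond at a time. The optimised structure has C2-C8 at 2.40 Å at the transition state. The forecast of 2.55 Å for C2-C8 came out 0.15 Å too long, which counts as a hit. The other forming bond appears as C5-C9 at 2.54 Å. The forecast of 2.30 Å for C5-C9 came out 0.24 Å too short. Set side by side, C2-C8 at the transition state, 2.40 Å, is shorter than C5-C9, 2.54 Å. The forecast that C5-C9 would be the shorter forming bond does not hold. For scale, the closed ring has C2-C8 at 1.47 Å at the product end of the path and C5-C9 at 1.51 Å.

Lengths alone leave the electronic side of the saddle point open. The charges are IAO charges and the bond orders are of Wiberg's kind, in the IAO basis, at B3LYP-D3(BJ)/def2-SVP. Partner A has the HOMO of partner A at -5.8 eV at B3LYP-D3(BJ)/def2-SVP and the LUMO of partner A at -0.5 eV at B3LYP-D3(BJ)/def2-SVP. Partner B has the HOMO of partner B at -7.7 eV at B3LYP-D3(BJ)/def2-SVP and the LUMO of partner B at 0.3 eV at B3LYP-D3(BJ)/def2-SVP. Across the two partners, the gap from the HOMO of partner A to the LUMO of partner B at B3LYP-D3(BJ)/def2-SVP, 6.1 eV, is smaller than the gap from the HOMO of partner B to the LUMO of partner A at B3LYP-D3(BJ)/def2-SVP, 7.2 eV. Charge does move between them: partner A has given up 0.11 e of charge at the transition state, and partner B has taken up 0.11 e of charge at the transition state. On the atoms, the path starts from C2 with a charge of -0.24 e at the reactant end of the path and arrives at C2 with a charge of -0.10 e at the transition state. The other end of the dipole goes from C5 with a charge of -0.26 e at the reactant end of the path to C5 with a charge of -0.25 e at the transition state.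

Inside the two partners, the saddle point shows a C8-C9 bond order of 2.63 and an N6-C5 bond order of 1.48. The new bonds carry a C2-C8 bond order of 0.23 and a C5-C9 bond order of 0.18. How far the step has come at this point is a matter of progress in those orders. C2-C8 has made 20% of its change in bond order, and C5-C9 has made 18% of its change in bond order. On average the two forming bonds stand at 19% of their change in bond order. C2-C8 and C5-C9 are about equally far along at the transition state. The blind forecast that the transition state would be early holds: the saddle point is early.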